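`C[Se@:5](=[O:4])[C@:9]1(c2cccnc2)CC[CH2:2]1`

Ring of five reacting atoms, read round: Se5, O4, H2, C2, C9, and back to Se5. The step as drawn: `C[Se@:5](=[O:4])[C@:9]1(c2cccnc2)CC[CH2:2]1>>C[Se:5][OH:4].c1cncc([C:9]2=[CH:2]CC2)c1`. The step drawn here, read from left to right, is a selenoxide syn elimination.

On the left stands one molecule, `C[Se@](=O)C1(c2cccnc2)CCC1`: a cyclobutane whose C9 carries the selenium of a methyl selenoxide group and a pyridine ring, joined through a carbon with one carbon between it and the ring nitrogen. C2 is the ring methylene next to C9, and H2 is one of its two hydrogens. Se5 is double-bonded to O4. On the right stand two molecules. `C[Se:5][OH:4]` is the small selenium piece, with O4 singly bonded to Se5 and carrying H2. `[CH:2]1=[C:9](c2cccnc2)CC1` is a cyclobutene with the pyridine ring on C9 and the ring double bond between C9 and C2. New on the product side is H2-O4. Gone are H2-C2 and C9-Se5. C2-C9 rises to a double bond, and Se5-O4 drops to a single bond. Selenium leaves the carbon skeleton altogether: no bond joins the two product molecules. Se5 and C9 both carry a stereo mark in the reactant, and neither carries one on the right.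

Energies, geometries and harmonic frequencies alike come from B3LYP-D3(BJ)/def2-SVP, gas phase; throughout this class one molecule becomes two; a reaction energy here is the product side's energy less the reactant side's, taken between the separate, relaxed molecules of the two sides; each species counts as an ideal gas at 1 atm, 298.15 K. The electronic reaction energy of this step, 5.3 kcal/mol, becomes -10.1 kcal/mol in free energy: the correction amounts to -15.4 kcal/mol. The entropy term alone comes to -13.5 kcal/mol: two molecules move and turn freely where one did, and what was vibration is now free motion; beside the entropy term stands -1.9 kcal/mol of zero-point energy and thermal enthalpy. Leaving the class aside and counting all 8,144 computed steps in which one molecule becomes two, none larger than 24 non-hydrogen atoms, around a median of -15.1 kcal/mol, four in five of the corrections lie from -17.1 kcal/mol to -13.3 kcal/mol; for a similar step of a class not counted here: take 15.1 kcal/mol off its electronic reaction energy; margin 2.0 kcal/mol. The margin is too narrow for some kinds of splitting, though, which take off about 18 kcal/mol. Among 106 counted steps of this class the median correction is -15.1 kcal/mol; -16.4 kcal/mol to -14.1 kcal/mol holds four in five; this step's own correction lies inside that range. The finer rule puts the reaction energy in free energy of a further step of the class at its electronic reaction energy less 15.1 kcal/mol, margin 1.3 kcal/mol (how far that range reaches from its median); what the margin covers is the correction's spread, not the error of a reaction energy. Worked on this step, the rule by the count of molecules gives -9.8 kcal/mol; computed: -10.1 kcal/mol; 0.3 kcal/mol apart, inside the count's margin of 2.0 kcal/mol. The class's rule yields 5.3 kcal/mol less 15.1 kcal/mol, that is -9.8 kcal/mol, and leaves 0.3 kcal/mol to the computed -10.1 kcal/mol: inside the class's margin of 1.3 kcal/mol; the two estimates are equally close.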